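How high is the barrier for `C[C:4]([CH:6]=[CH2:1])=[CH2:9].Clc1ccccc1[CH:7]=[O:2]>>C[C:4]1=[CH:6][CH2:1][O:2][C@H:7](c2ccccc2Cl)[CH2:9]1`, and what number does each level of theory give for it?

Start with the bonds. C9-C7 forms and C1-O2 forms: those are the two new bonds. C7-O2 drops to a single bond, C9-C4 drops to a single bond, C6-C1 drops to a single bond, and C4-C6 rises to a double bond. Walk round the product: C1, O2, C7, C9, C4 and C6 make a ring of six atoms, with the methyl group on C4 and the chlorophenyl group on C7.

The step drawn here, read from left to right, is a hetero-Diels-Alder reaction of a diene with a heterodienophile.

The saddle point and the minima on both sides were optimised at B3LYP-D3(BJ)/def2-SVP in gas phase. At that saddle point the reacting atoms form a ring of six atoms, and the transition state is endo. Every other level here is a single point on those geometries. Two questions stand open. How high does the saddle point lie above the separated molecules, and how far below them does the product lie? And what does each further level give for these two quantities?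

What follows is electronic energy at B3LYP-D3(BJ)/def2-SVP in the gas phase, with each barrier counted from the separated molecules, wherever nothing else is named. For the step as drawn, the calculation gives a barrier that comes to 15.8 kcal/mol above the separated molecules, in electronic energy at B3LYP-D3(BJ)/def2-SVP in the gas phase. The whole step carries a reaction energy of -25.9 kcal/mol between the separate, relaxed molecules of the two sides, in electronic energy at B3LYP-D3(BJ)/def2-SVP in the gas phase.

Now the other levels, one functional after another, and one basis set after another within a functional. What does B3LYP/def2-SVP give on those geometries? It yields a barrier that comes to 27.2 kcal/mol above the separated molecules, in electronic energy at B3LYP/def2-SVP//B3LYP-D3(BJ)/def2-SVP in the gas phase. For the whole step it has a reaction energy of -19.1 kcal/mol between the separate, relaxed molecules of the two sides, in electronic energy at B3LYP/def2-SVP//B3LYP-D3(BJ)/def2-SVP in the gas phase. With B3LYP-D3(BJ)/def2-SVP as the reference, B3LYP/def2-SVP//B3LYP-D3(BJ)/def2-SVP gives a barrier, counted from the separated molecules, that is 11.4 kcal/mol higher, in electronic energy in the gas phase.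

And M06-2X/6-31G(d)? On the same geometries it yields a barrier that comes to 17.9 kcal/mol above the separated molecules, in electronic energy at M06-2X/6-31G(d)//B3LYP-D3(BJ)/def2-SVP in the gas phase. The whole step carries a reaction energy of -32.1 kcal/mol between the separate, relaxed molecules of the two sides, in electronic energy at M06-2X/6-31G(d)//B3LYP-D3(BJ)/def2-SVP in the gas phase. With B3LYP-D3(BJ)/def2-SVP as the reference, M06-2X/6-31G(d)//B3LYP-D3(BJ)/def2-SVP gives a barrier, counted from the separated molecules, that is 2.1 kcal/mol higher, in electronic energy in the gas phase.

What does M06-2X/6-311+G(d,p) give, with its other basis set? The saddle point stands at a barrier that comes to 19.3 kcal/mol above the separated molecules, in electronic energy at M06-2X/6-311+G(d,p)//B3LYP-D3(BJ)/def2-SVP in the gas phase. For the whole step there is a reaction energy of -28.2 kcal/mol between the separate, relaxed molecules of the two sides, in electronic energy at M06-2X/6-311+G(d,p)//B3LYP-D3(BJ)/def2-SVP in the gas phase. With B3LYP-D3(BJ)/def2-SVP as the reference, M06-2X/6-311+G(d,p)//B3LYP-D3(BJ)/def2-SVP gives a barrier, counted from the separated molecules, that is 3.5 kcal/mol higher, in electronic energy in the gas phase.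

Two levels remain, and ωB97X-D/def2-SVP is the next of them. On the same geometries it yields a barrier that comes to 19.1 kcal/mol above the separated molecules, in electronic energy at ωB97X-D/def2-SVP//B3LYP-D3(BJ)/def2-SVP in the gas phase. The whole step carries a reaction energy of -31.9 kcal/mol between the separate, relaxed molecules of the two sides, in electronic energy at ωB97X-D/def2-SVP//B3LYP-D3(BJ)/def2-SVP in the gas phase. With B3LYP-D3(BJ)/def2-SVP as the reference, ωB97X-D/def2-SVP//B3LYP-D3(BJ)/def2-SVP gives a barrier, counted from the separated molecules, that is 3.3 kcal/mol higher, in electronic energy in the gas phase.

Finally, what does ωB97M-V/def2-TZVP give? The saddle point stands at a barrier that comes to 21.2 kcal/mol above the separated molecules, in electronic energy at ωB97M-V/def2-TZVP//B3LYP-D3(BJ)/def2-SVP in the gas phase. For the whole step there is a reaction energy of -27.3 kcal/mol between the separate, relaxed molecules of the two sides, in electronic energy at ωB97M-V/def2-TZVP//B3LYP-D3(BJ)/def2-SVP in the gas phase. With B3LYP-D3(BJ)/def2-SVP as the reference, ωB97M-V/def2-TZVP//B3LYP-D3(BJ)/def2-SVP gives a barrier, counted from the separated molecules, that is 5.4 kcal/mol higher, in electronic energy in the gas phase.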